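What could the forecaster see, and what could it not? It saw the structures, the bonds that change, the level and the medium. It saw no length, no charge and no energy from the calculation. Anything it said about the transition state therefore has to be checked item by item.

Start with what the drawing itself fixes. Partner A is `CO[C:8](C)=[C:4]=O`, which bears C4 and C8, and partner B is `[O:5]=[CH:1]c1cccs1`, which bears C1 and O5. In partner A, C8 carries a methoxy group and a methyl group and is doubly bonded to C4, which also carries a terminal oxygen. In partner B, C1 is the aldehyde carbon on the thiophene ring and O5 is its oxygen. The product as drawn holds a four-membered ring with one oxygen in it. Two bonds form, C8-C1 and C4-O5, while C8-C4 drops to a single bond and C1-O5 drops to a single bond.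

From these structures the forecaster reasoned that C4 would be the electrophilic site and O5 the nucleophile toward it. It expected C4-O5 to take shape first. It reasoned that C1 would turn electrophilic only through the donation from O5 toward C4 (a mistaken premise, since an aldehyde carbon is already electrophilic and the donation just adds to that), so C8-C1 should lag. The forecaster expected C4-O5 to be advanced yet unfinished at the transition state. It expected C8-C1 to stay long there. The forecaster thought the thiophene ring would support the positive charge building on C1. It judged that the barrier would be that of a neutral cycloaddition with no catalyst or acid present. The forecaster concluded that the transition state as a whole would be central.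

What has to be known first is geometry: how long are the two forming contacts? On the carbon side, the optimised structures have C8-C1 at 1.58 Å at the product end of the path and C8-C1 at 2.72 Å at the transition state. The forecast of 2.35 Å for C8-C1 was 0.37 Å too short. The oxygen side is next, with C4-O5 at 1.37 Å at the product end of the path and C4-O5 at 1.83 Å at the transition state. For this contact, the forecast of 1.85 Å for C4-O5 was 0.02 Å too long, which counts as a hit.

Lengths leave a question open: how much bonding do they stand for? Answering it takes a further measure. By bond order is meant the Wiberg bond order in the IAO basis, by charge the IAO charge, at B3LYP-D3(BJ)/def2-SVP. The calculation finds a C8-C1 bond order of 0.12 at the transition state and a C4-O5 bond order of 0.39. Beside them stand a C8-C4 bond order of 1.42 and a C1-O5 bond order of 1.46. How far is that along each bond's whole course? C8-C1 has made 12% of its change in bond order, and C4-O5 has made 37% of its change in bond order. On average the two forming bonds stand at 25% of their change in bond order. The blind forecast that the transition state would be central does not hold: the transition state is early.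

Is there a resting point on the way? The path runs in two stages through a single transition state, with no minimum between them. And in what sequence do the bonds change? Along the path C4-O5 changes before C8-C1.

Which direction of donation do the frontier orbitals offer? The gap from the HOMO of partner B to the LUMO of partner A at B3LYP-D3(BJ)/def2-SVP, 5.6 eV, is larger than the gap from the HOMO of partner A to the LUMO of partner B at B3LYP-D3(BJ)/def2-SVP, 3.4 eV. And the charge itself, where does it go? Partner A has taken up 0.05 e of charge at the transition state, and partner B has given up 0.05 e of charge at the transition state.

Only now does energy enter, and its terms have to be fixed beforehand. What follows is electronic energy with zero-point energy at ωB97M-V/def2-TZVP on geometries from B3LYP-D3(BJ)/def2-SVP in the gas phase wherever nothing else is named, with each barrier counted from the separated molecules. Where does the cost of reaching the saddle point lie? The 16.2 kcal/mol of electronic energy to distort partner A, the 3.6 kcal/mol of electronic energy to distort partner B and the electronic interaction energy of -11.5 kcal/mol between them add up to the barrier of 8.3 kcal/mol in electronic energy above the separated molecules at B3LYP-D3(BJ)/def2-SVP in the gas phase. Does a surrounding medium move it? Going from the gas phase to the SMD (solvation model based on density) continuum model of acetonitrile at B3LYP-D3(BJ)/def2-SVP, in electronic energy, moves the barrier, counted from the separated molecules, by 0.6 kcal/mol, which counts as about the same. Going from the gas phase to the SMD (solvation model based on density) continuum model of toluene at B3LYP-D3(BJ)/def2-SVP, in electronic energy, moves the barrier, counted from the separated molecules, by 0.8 kcal/mol, which counts as about the same. What does the whole step come to? The two ends of the step are separated by a -35.9 kcal/mol reaction energy in electronic energy with zero-point energy between the separate, relaxed molecules of the two sides at ωB97M-V/def2-TZVP//B3LYP-D3(BJ)/def2-SVP in the gas phase. What remains is how much the barrier depends on the method. The barrier in electronic energy with zero-point energy above the separated molecules in the gas phase, always with the saddle point and the minima on both sides as optimised at B3LYP-D3(BJ)/def2-SVP, comes to 9.5 kcal/mol at B3LYP-D3(BJ)/def2-SVP, 16.4 kcal/mol at M06-2X/6-311+G(d,p), 9.0 kcal/mol at PBE0-D3(BJ)/def2-SVP, 15.0 kcal/mol at ωB97X-D/def2-SVP and 16.3 kcal/mol at ωB97M-V/def2-TZVP. The blind forecast of 27.0 kcal/mol for the barrier in electronic energy with zero-point energy above the separated molecules at ωB97M-V/def2-TZVP//B3LYP-D3(BJ)/def2-SVP in the gas phase was 10.7 kcal/mol too high.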